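The question is which bonds change in the step `C[C:8](C)=[CH2:5].C[CH2:4][CH2:1]N>>C/[CH:4]=[CH:1]\N.C[CH:8](C)[CH3:5]` and what barrier that step has. Isobutene carries two methyl groups on C8, and its other alkene carbon, C5, is a methylene end joined to C8 by the double bond. Propylamine carries the amino group on C1 and a methyl group on C4, the neighbouring carbon of the chain; C1 and C4 each bear two hydrogens, among them H1 on C1 and H4 on C4. A class here gathers steps in which the same bonds change; in this step two carbon-hydrogen bonds form, two carbon-hydrogen bonds break, a carbon-carbon single bond becomes a double bond and a carbon-carbon double bond becomes a single bond; its fellow members are steps that start from two molecules, from a public data set, recomputed here. In the steps of one class the same bonds change and the same ones share an atom; the members have at most 10 non-hydrogen atoms. Propylamine is the source of the two hydrogens, and isobutene takes up both. C1-H1 breaks and C8-H1 forms, which places H1 on C8. C4-H4 breaks and C5-H4 forms, which places H4 on C5. C1-C4 rises to a double bond, and C8-C5 drops to a single bond. At the saddle point C1, C4, H4, C5, C8 and H1 are the reacting atoms, and they form a ring of six atoms. The products are isobutane, in which C8 now bears the former H1 beside its two methyl groups and C5 bears three hydrogens, and an unsaturated amine, in which C1 bears the amino group and one hydrogen and C4 the methyl group and one hydrogen, the two groups cis across the double bond as drawn. The two barriers told here count from the separated molecules; in this class two molecules meet at the saddle point; all at B3LYP-D3(BJ)/def2-SVP in the gas phase, the geometries and harmonic frequencies too. No vibration is ever at rest; what all of them keep at absolute zero is the zero-point energy, and its change enters the barrier. With zero-point energy the barrier of this step reads 38.9 kcal/mol, in electronic energy 42.5 kcal/mol: they differ by the correction, -3.6 kcal/mol. The class is counted over 74 steps: their median correction is -3.3 kcal/mol, and four in five of them fall between -4.0 kcal/mol and -2.7 kcal/mol; the step told here lies inside that range. A margin of 0.7 kcal/mol around the electronic barrier less 3.3 kcal/mol took in at least four in five of these steps: keep it for a further step. 42.5 kcal/mol less 3.3 kcal/mol leaves 39.2 kcal/mol; computed: 38.9 kcal/mol; the gap, 0.3 kcal/mol, lies inside the margin. B3LYP-D3(BJ)/def2-SVP puts this step's electronic barrier too low: on the same geometries ωB97M-V/def2-TZVP gives 52.6 kcal/mol.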